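`[CH:2]#[N+:7][S-:5].C[C:4](C)=[CH:9]C=O>>C[C:4]1(C)[CH:2]=[N:7][S:5][C@@H:9]1C=O`

`C[C:2]#[N+:7][S-:5].C[C:4](C)=[CH:9]C=O>>C[C:2]1=[N:7][S:5][C@H:9](C=O)[C:4]1(C)C`

The pair shown is made of two reactions of a single class: each time, from left to right as drawn, a 1,3-dipolar cycloaddition of a nitrile sulfide to an alkene.

Both reactions share one alkene, `C[C:4](C)=[CH:9]C=O`, whose C4 carries two methyl groups and whose C9 carries a hydrogen and the aldehyde group. Its partner on the left-hand side is a nitrile sulfide: `[CH:2]#[N+:7][S-:5]` in the hydrogen member, `C[C:2]#[N+:7][S-:5]` in the methyl member. Each is a chain of C2, N7 and S5, with a triple bond C2-N7, a single bond N7-S5, a positive formal charge on N7 and a negative formal charge on S5. The right-hand side of each reaction is one molecule, `C[C:4]1(C)[CH:2]=[N:7][S:5][C@@H:9]1C=O` in the hydrogen member and `C[C:2]1=[N:7][S:5][C@H:9](C=O)[C:4]1(C)C` in the methyl member: a five-membered ring of C2, N7, S5, C9 and C4 that carries no formal charge. Two bonds stand there that the left-hand side lacks, C2-C4 and S5-C9. No bond is gone: C2-N7, triple on the left, is a double bond on the right, and C4-C9 drops to a single bond. One group separates the members, and it sits on C2, an atom whose bonds change: a hydrogen in the hydrogen member, a methyl group in the methyl member. On the right-hand side the same group stands on C2, the ring carbon between N7 and C4.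

Reaction energies are ranked with their signs, the more negative being the lower, and not ranked at 1.0 kcal/mol or less apart; both reaction energies are defined alike: the difference between the separate, relaxed molecules of the two sides, with the left-hand side subtracted; gas phase and electronic energy are common to the four reaction energies; the same structures, those optimised at B3LYP-D3(BJ)/def2-SVP, are used at both levels. The hydrogen member's reaction energy at B3LYP-D3(BJ)/def2-SVP amounts to -39.1 kcal/mol, the methyl member's to -36.3 kcal/mol; the hydrogen member's reaction energy is the lower of the two, by 2.8 kcal/mol. At ωB97M-V/def2-TZVP, -49.1 kcal/mol is computed as the reaction energy of the hydrogen member, -46.4 kcal/mol as that of the methyl member; the difference comes to 2.7 kcal/mol, and the lower value belongs to the hydrogen member. Run the methyl member's reaction forwards and the hydrogen member's backwards, on paper: the energy of that exchange is the methyl member's reaction energy less the hydrogen member's. Putting ωB97M-V/def2-TZVP in place of B3LYP-D3(BJ)/def2-SVP shifts the hydrogen member's reaction energy by -10.0 kcal/mol and the methyl member's by -10.1 kcal/mol: the difference goes from +2.8 kcal/mol to +2.7 kcal/mol, a change of 0.1 kcal/mol. From 638 reactions of this class 1,143 pairs were formed and counted: a pair's difference changes by a median of 0.5 kcal/mol, against 7.4 kcal/mol for a reaction energy alone, both as sizes; in eight pairs out of ten the change is 1.1 kcal/mol or less; a lower member is named at B3LYP-D3(BJ)/def2-SVP in 887 pairs; at ωB97M-V/def2-TZVP that member stays lower in 804, gives way in none, and the call is too close in 83; the pairs counted for the class include this pair. If a pair is a new one of this class, carry the difference at B3LYP-D3(BJ)/def2-SVP over unchanged; eight times out of ten the difference at ωB97M-V/def2-TZVP lies within 1.1 kcal/mol of that; in 804 of the 887 ranked pairs the lower member stays the same; a difference changes by 0.5 kcal/mol in the median, a reaction energy on its own shifts by 7.4 kcal/mol: at least twice as much; the counts compare one setting with the other and give no verdict on either level. In this pair the difference changes by 0.1 kcal/mol, within the rule's 1.1 kcal/mol; at B3LYP-D3(BJ)/def2-SVP as at ωB97M-V/def2-TZVP, the lower reaction energy belongs to the hydrogen member.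

How often such an estimate holds was counted on some computed cases of the class; for further cases it may hold less often.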